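A: Look at the groups in `COC(OC)[C:7](/[CH:2]=[N:8]/C)=[CH:6]/[O:1][C:4](C)=O>>COC(OC)/[C:7](=[CH:2]/[N:8](C)[C:4](C)=O)[CH:6]=[O:1]`. On the left, O1 sits on C6 and carries the acetyl group through C4, N8 sits on C2 and carries a methyl group, and C7 carries a carbon with two methoxy groups.

B: And on the right?

A: C4 sits on N8 beside the same methyl group, and O1 remains on C6 as an aldehyde oxygen. So N8-C4 forms and O1-C4 breaks. C6-O1 rises to a double bond, C2-C7 rises to a double bond, N8-C2 drops to a single bond and C7-C6 drops to a single bond.

As drawn, from left to right, this step is a 1,5-shift of an acyl group from oxygen to nitrogen.

B: What should that cost?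

A: The forecaster reasoned that the imine nitrogen would be a reasonable nucleophile toward the acetyl carbonyl. It pictured a tetrahedral C4 with partial negative charge spreading onto O1 and along the chain. The forecaster judged that the cyclic geometry would be comfortable and that no separated ion pair would be needed.

B: And the energy balance of the step?

A: The forecaster argued that an amide linkage would be much more stable than an enol ester linkage. It expected a strong new aldehyde carbonyl, and it expected a clearly downhill step.

B: Now the calculation. What convention do we use?

A: Barriers are counted from the reactant at its lowest located minimum; unless something else is named they are given in electronic energy, in the gas phase, at ωB97M-V/def2-TZVP//B3LYP-D3(BJ)/def2-SVP.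

B: How high is the saddle point?

A: The calculation finds a barrier of 12.5 kcal/mol in electronic energy above the reactant at its lowest located minimum at ωB97M-V/def2-TZVP//B3LYP-D3(BJ)/def2-SVP in the gas phase. The blind forecast of 24.0 kcal/mol for the barrier in electronic energy above the reactant at its lowest located minimum at ωB97M-V/def2-TZVP//B3LYP-D3(BJ)/def2-SVP in the gas phase came out 11.5 kcal/mol too high.

B: Take the kinds of energy in turn, beginning with zero-point energy.

A: That kind yields a barrier of 12.8 kcal/mol in electronic energy with zero-point energy above the reactant at its lowest located minimum at ωB97M-V/def2-TZVP//B3LYP-D3(BJ)/def2-SVP in the gas phase.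

B: What is the enthalpy of activation?

A: It is the heat taken up at constant pressure in reaching the saddle point. Here we have a barrier of 11.8 kcal/mol in enthalpy above the reactant at its lowest located minimum at ωB97M-V/def2-TZVP//B3LYP-D3(BJ)/def2-SVP in the gas phase.

B: And free energy?

A: The harmonic treatment has a barrier of 15.4 kcal/mol in free energy (harmonic, 1 atm) above the reactant at its lowest located minimum at ωB97M-V/def2-TZVP//B3LYP-D3(BJ)/def2-SVP in the gas phase. Changing the standard state gives a barrier of 15.4 kcal/mol in free energy (harmonic, 1 M) above the reactant at its lowest located minimum at ωB97M-V/def2-TZVP//B3LYP-D3(BJ)/def2-SVP in the gas phase.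

B: What about the low modes?

A: Grimme's treatment gives a barrier of 14.5 kcal/mol in free energy (low modes after Grimme, 1 atm) above the reactant at its lowest located minimum at ωB97M-V/def2-TZVP//B3LYP-D3(BJ)/def2-SVP in the gas phase. With the other standard state we arrive at a barrier of 14.5 kcal/mol in free energy (low modes after Grimme, 1 M) above the reactant at its lowest located minimum at ωB97M-V/def2-TZVP//B3LYP-D3(BJ)/def2-SVP in the gas phase.

B: Is there a second starting point for the count?

A: Yes, the path's own first minimum, and from there we count a barrier of 9.0 kcal/mol in electronic energy above the minimum at the reactant end of the path at ωB97M-V/def2-TZVP//B3LYP-D3(BJ)/def2-SVP in the gas phase.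

B: Where does the step lead?

A: The step has a reaction energy in electronic energy between the minima at the two ends of the path at ωB97M-V/def2-TZVP//B3LYP-D3(BJ)/def2-SVP in the gas phase that comes to -6.4 kcal/mol. It also shows a reaction energy in electronic energy between the separate, relaxed molecules of the two sides at ωB97M-V/def2-TZVP//B3LYP-D3(BJ)/def2-SVP in the gas phase that comes to -6.4 kcal/mol. The calculation adds a reaction energy in electronic energy between the minima at the two ends of the path at B3LYP-D3(BJ)/def2-SVP in the gas phase that comes to -8.6 kcal/mol. The blind forecast of -17.0 kcal/mol for the reaction energy in electronic energy between the separate, relaxed molecules of the two sides at ωB97M-V/def2-TZVP//B3LYP-D3(BJ)/def2-SVP in the gas phase came out 10.6 kcal/mol too low.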